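What happens to the barrier of this ring closure when the methoxy group on the alkyne is swapped for an ethyl group?

Begin with the drawing of the methoxy member: `C=C/[CH:8]=[N+:4](/C)[CH2-:1].CO[C:3]#[CH:5]>>C=C[C@H:8]1[N:4](C)[CH2:1][C:3](OC)=[CH:5]1`. The partner `C=C/[CH:8]=[N+:4](\[CH2-:1])C` carries a vinyl group on C8 and a methyl group on N4, and C1 is a plain methylene end. The alkyne `[CH:5]#[C:3]OC` has the methoxy group on C3 and a hydrogen on C5. Two bonds form, C8-C5 and C1-C3, and a ring of five atoms closes. The ethyl member starts from the same partner and the alkyne `[CH:5]#[C:3]CC`, with an ethyl group on C3. The varied group sits directly on an atom that gains a bond.

Now, what might one foresee from the structures alone? The forecaster reasoned that the barrier would depend mainly on how well the alkyne took up electron density. It reasoned that the oxygen lone pair would push electron density onto C5 and would make the methoxy alkyne a poorer acceptor. An ethyl alkyne should be an acceptor of ordinary quality. The forecaster expected the polarisation of the triple bond to offset this only in part. The forecaster concluded that the ethyl member would have the lower barrier, and it guessed a size for the gap.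

Energies are given in electronic energy at ωB97M-V/def2-TZVP//B3LYP-D3(BJ)/def2-SVP in the gas phase and a barrier is counted from the separated molecules, unless something else is named. For the direction of the effect, the blind forecast that the ethyl member would have the lower barrier does not hold: the barrier in electronic energy above the separated molecules at ωB97M-V/def2-TZVP//B3LYP-D3(BJ)/def2-SVP in the gas phase for the methoxy member, 0.7 kcal/mol, is lower than that for the ethyl member, 2.8 kcal/mol. The blind forecast of 1.5 kcal/mol for the gap by which the ethyl member would lie below the other, both barriers taken in electronic energy above the separated molecules at ωB97M-V/def2-TZVP//B3LYP-D3(BJ)/def2-SVP in the gas phase, came out 3.6 kcal/mol too large. Between the two members, the barrier in electronic energy above the separated molecules at ωB97M-V/def2-TZVP//B3LYP-D3(BJ)/def2-SVP in the gas phase of the ethyl member lies 2.1 kcal/mol above that of the methoxy member. For comparison, the barrier in electronic energy above the separated molecules at B3LYP-D3(BJ)/def2-SVP in the gas phase for the methoxy member, -1.2 kcal/mol, is lower than that for the ethyl member, 0.9 kcal/mol.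

Next, look at each transition state. Charges are IAO charges and bond orders are Wiberg bond orders in the IAO basis, at B3LYP-D3(BJ)/def2-SVP. The transition state is early in both members. Take the new bonds C1-C3 and C8-C5. On average the two forming bonds stand at 17% of their change in bond order at the transition state of the methoxy member, and on average the two forming bonds stand at 22% of their change in bond order at the transition state of the ethyl member. How evenly do the two bonds change? The synchronicity at the transition state of the methoxy member, 0.73, is smaller than that at the transition state of the ethyl member, 0.88.

Where does the step end? The reaction energy in electronic energy between the separate, relaxed molecules of the two sides at ωB97M-V/def2-TZVP//B3LYP-D3(BJ)/def2-SVP in the gas phase for the ethyl member, -81.7 kcal/mol, is higher than that for the methoxy member, -93.3 kcal/mol.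

Now the charges, starting at the atom that carries the varied group. On C3, the charge on C3 at the transition state of the methoxy member, 0.12 e, is more positive than that at the transition state of the ethyl member, -0.06 e. At the two ends of the other partner, the two members are about the same in the charge on C8 and the charge on C1, all at the transition state. The remaining alkyne carbon is C5, and there the charge on C5 at the transition state of the methoxy member, -0.37 e, is more negative than that at the transition state of the ethyl member, -0.28 e.

Does the charge on C5 go along with the barrier in this pair?

In this pair the lower barrier in electronic energy above the separated molecules at ωB97M-V/def2-TZVP//B3LYP-D3(BJ)/def2-SVP in the gas phase goes with the more negative charge on C5 at the transition state.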